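In `CC[N+:5](=[CH2:8])[C-:9](C#N)[C:4](C(OC)OC)=[O:2]>>CC[N:5]1[CH2:8][O:2][C:4](C(OC)OC)=[C:9]1C#N` the bond to be made is C8-O2, and the drawing breaks none. The step drawn here, read from left to right, is a ring closure of an acyl azomethine ylide to a 4-oxazoline. Alongside that new bond, N5-C8 drops to a single bond, C4-O2 drops to a single bond, and C9-C4 rises to a double bond. In the reactant `[CH2:8]=[N+:5](CC)[C-:9](C#N)[C:4](=[O:2])C(OC)OC`, N5 carries the formal positive charge and an ethyl group, and it is double-bonded to C8, a methylene end. C9, joined to N5, carries the formal negative charge and a cyano group. C4, joined to C9, is a carbonyl carbon with O2 as its oxygen, and it bears a dimethoxymethyl group, a carbon with two methoxy groups and one hydrogen. The product `CC[N:5]1[CH2:8][O:2][C:4](C(OC)OC)=[C:9]1C#N` holds a new five-membered ring of N5, C8, O2, C4 and C9, and its drawing shows no formal charge. C8 now stands as a methylene link between N5 and O2, and the ring's carbon-carbon double bond bears the cyano group on C9 and the dimethoxymethyl group on C4. On geometries from B3LYP-D3(BJ)/def2-SVP throughout: electronic energies in the gas phase, with barriers from the reactant at its lowest located minimum. Between M06-2X/def2-TZVP and ωB97M-V/def2-TZVP this step's barrier moves by -2.5 kcal/mol: from 9.2 kcal/mol to 6.7 kcal/mol. Computed alike, 55 steps of its class show a median move of -2.7 kcal/mol; eight of ten are found in the span from -2.9 kcal/mol to -2.1 kcal/mol: this step lies inside that span. Take what M06-2X/def2-TZVP gives for the barrier of a next step computed alike, add the class's median, and the result estimates the ωB97M-V/def2-TZVP barrier within an allowance of 0.6 kcal/mol: in eight of ten cases or more a counted step stayed within the allowance. With nothing added this step's barriers at M06-2X/def2-TZVP and at ωB97M-V/def2-TZVP lie 2.5 kcal/mol apart; the class's median added gives a sum of 6.5 kcal/mol, 0.2 kcal/mol away: within the allowance. This step is itself among the 55 steps counted.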